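At the reactant end of the path, before any bond has started to change, the molecule is `CC(=O)c1ccc[n:7][c:3]1[N:8]=[N+:5]=[N-:9]`: one pyridine ring with two substituents on adjacent carbons. Which atoms of that ring matter here? The ring nitrogen is N7. Next to N7 stands C3, and C3 carries the azide chain through N8. The ring carbon on the other side of C3 bears an acetyl group.

What does the step make of this molecule? The change as drawn is `CC(=O)c1ccc[n:7][c:3]1[N:8]=[N+:5]=[N-:9]>>CC(=O)c1ccc[n:7]2[c:3]1[n:8][n:5][n:9]2`. As drawn, from left to right, this step is an azide-tetrazole ring closure.

How is the open chain built? It runs from C3 through N8 and N5 to N9. N5, in the middle, has a formal positive charge. N9, at the end, has a formal negative charge and is bonded to N5 alone.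

Which bond forms? N7-N9 forms, and it joins the end of the chain to the ring nitrogen. C3 and N7 are already bonded to each other, so the chain and these two atoms close a ring of five atoms: N7, C3, N8, N5 and N9. The product, `CC(=O)c1ccc[n:7]2[c:3]1[n:8][n:5][n:9]2`, is a fused system in which the new five-membered ring shares C3 and N7 with the six-membered ring.

Does any bond break? As drawn, none does, and no hydrogen moves. N7-N9 is the one new bond. C3-N8, a single bond in the reactant as drawn, gains double-bond character. N5-N9 stands in both structures, in the chain on one side and in the ring on the other. The two formal charges of the chain are absent from the product as drawn, and N7 goes from two bonded neighbours to three.

What else stands at these atoms? N8, N5 and N9 carry no substituent at either end of the path. On one side, N7 has a ring carbon that bears only hydrogen. On the other side, C3 has the ring carbon with the acetyl group. No bond of the acetyl group is among those that change, and the group stays on its carbon in the product.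

At B3LYP-D3(BJ)/def2-SVP in the gas phase: electronic energies, counted from the minimum at the reactant end of the path; a bond's progress is the share made of its change in Wiberg bond order between the path's two ends. 19.0 kcal/mol up to the saddle point, -0.8 kcal/mol from end to end of the path. The saddle point has N7-N9 at 2.02 Å (bond order 0.41). There the forming bond has come 34% of its way; in its class, 382 steps computed alike, the median is 36% and eight of ten lie between 23% and 39%: this step lies inside that span. Halved at the median of their reaction energies, +0.9 kcal/mol, these steps show a median of 25% at the saddle points of the half with the lower reaction energies and of 38% in the other half: in this class the bonds have come less far at the saddle points of the steps with the lower reaction energies; this step is of the half with the lower reaction energies. Its class beside two others computed alike, in the order of their median reaction energies; each gives that median and the median of how far the bonds have come at the saddle points: 205 steps of the kind a 1,3-dipolar cycloaddition of a nitrile sulfide to an alkyne: -75.4 kcal/mol, 18%; 94 steps of the kind a six-electron ring closure of a dienylketene to a cyclohexa-2,4-dienone: -28.2 kcal/mol, 28%; this step's own class, 382 steps: +0.9 kcal/mol, 36%. A next step of this step's class has 13 points to allow for around the class's median: eight of ten or more of its steps keep within that; less far the lower that next step's reaction energy. At the more reliable ωB97M-V/def2-TZVP the median reaction energy for this step's class would be about -5 kcal/mol in place of +0.9 kcal/mol, so over half of the steps counted for it are downhill, not uphill.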